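Bonds to make and break, reading `CC(=O)[CH:2]=[N+:6]=[N-:4].C/[N:5]=[CH:7]/CCC#N>>CC(=O)[C@@H:2]1[N:6]=[N:4][N:5](C)[C@@H:7]1CCC#N`: C2-C7 and N4-N5 are new bonds, and C2-N6 and C7-N5 each drops to a single bond. The step drawn here, read from left to right, is a 1,3-dipolar cycloaddition of a diazo compound to an imine.

Note to self on the two molecules. The diazo compound is `CC(=O)[CH:2]=[N+:6]=[N-:4]`: a chain of C2, N6 and N4, with C2 doubly bonded to N6 and N6 doubly bonded to N4, a formal plus charge on N6 and a formal minus charge on N4. C2 is the carbon end of that chain. It carries one hydrogen and an acetyl group, which puts the carbonyl carbon directly on a reacting atom. N4 is the bare nitrogen end, bonded to N6 alone. The imine is `C/[N:5]=[CH:7]/CCC#N`, with its double bond between C7 and N5. N5 carries a methyl group. C7 carries one hydrogen and a chain of two methylene units ending in a cyano group, and those two methylene units stand between C7 and the nitrile carbon.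

Now the pairing, read off the product `CC(=O)[C@@H:2]1[N:6]=[N:4][N:5](C)[C@@H:7]1CCC#N`. The carbon end of the diazo chain joins the imine carbon, giving C2-C7, and the nitrogen end joins the imine nitrogen, giving N4-N5. The ring of the product runs C2, N6, N4, N5, C7 and back to C2, with three nitrogens in a row. N6-N4 is drawn as a double bond on both sides of the arrow. N5 ends up with single bonds to N4 and C7 and keeps its methyl group. The acetyl group stays on C2 and the cyano-bearing chain stays on C7, and both carbons are drawn as stereocentres, each still with its hydrogen, on neighbouring ring positions. The formal charges on N6 and N4 are gone in the product.

At the saddle point the reacting atoms C2, N6, N4, N5 and C7 form a ring of five atoms, and the acetyl carbonyl group is s-cis to the reacting C2-N6 double bond.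

At B3LYP-D3(BJ)/def2-SVP in the gas phase: electronic energies, counted from the complex of the two partners; a bond's progress is the share made of its change in Wiberg bond order between the path's two ends. This step's barrier is 29.9 kcal/mol and its reaction energy -5.6 kcal/mol. At the saddle point C2-C7 measures 2.06 Å (bond order 0.47) and N4-N5 measures 2.06 Å (bond order 0.39). At the saddle point the two forming bonds have come 40% of their way on the mean; its class, 53 steps computed alike, has a median of 37%, with eight of ten from 33% to 41%: this step lies at the upper edge of that span, within a point of its end. Up to a reaction energy of -14.6 kcal/mol, their median, these steps make up the more downhill half, with saddle points at a median of 34%; the other half at 40%: in this class the bonds have come less far at the saddle points of the more downhill steps; this step is of the less downhill half. Beside two other classes computed alike, from the most downhill on, each with its median reaction energy and the median of how far the bonds have come at its saddle points: 95 steps of the kind a 1,5-electrocyclisation of a C-vinyl azomethine ylide: -40.9 kcal/mol, 31%; this step's own class, 53 steps: -14.6 kcal/mol, 37%; 73 steps of the kind a 1,5-electrocyclisation of a vinyldiazo compound to a 3H-pyrazole: -2.4 kcal/mol, 41%. Of every 100 steps of this step's class 60 have the bond in C2-C7's place further along at the saddle point, 0 the one in N4-N5's place, and in 40 the two are level or no call can be made; for this step no call can be made. Eight of ten or more of the steps of this step's class keep within 4 points of its median; allow for as much on a next step of the class; less far the more downhill that next step is. At the more reliable ωB97M-V/def2-TZVP the median reaction energy for the 1,5-electrocyclisation of a vinyldiazo compound to a 3H-pyrazole would be about -9 kcal/mol in place of -2.4 kcal/mol.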